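`C[CH:4](C)[O:2][NH:5]C(N)=O`

Two bonds to deal with. C4-N5 forms. C4-O2 breaks. That is the whole list, and I start from it.

I look at the starting molecule, `C[CH:4](C)[O:2][NH:5]C(N)=O`. C4 is the isopropyl carbon with its two methyl groups. It is bonded to O2. O2 is bonded to N5. N5 bears a hydrogen and the carbamoyl group. So C4, O2 and N5 stand in a row, with the oxygen in the middle.

Now the product, `C[CH:4](C)[N@H+:5](C(N)=O)[O-:2]`. C4 is bonded to N5. O2 is still bonded to N5, and N5 is its only neighbour. N5 now has four neighbours and a formal positive charge. O2 has a formal negative charge. The isopropyl group has shifted from the oxygen to the adjacent nitrogen. A neutral molecule has turned into one drawn with separated charges.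

I commit to that reading and move to the energies. How high is the saddle point for this shift? What does the charge-separated product cost against the starting molecule? And what do the answers look like from one level of theory to another?

One convention before any value: energies are given in electronic energy at B3LYP-D3(BJ)/def2-SVP in the gas phase, unless something else is named, and a barrier is counted from the minimum at the reactant end of the path. The saddle point and the minima on both sides were optimised at that level, and every other level is a single point on those structures.

I begin with the level of the geometries. For the shift of C4 the calculation finds a barrier of 73.5 kcal/mol in electronic energy above the minimum at the reactant end of the path at B3LYP-D3(BJ)/def2-SVP in the gas phase. The product end comes with a 19.5 kcal/mol reaction energy in electronic energy between the minima at the two ends of the path at B3LYP-D3(BJ)/def2-SVP in the gas phase.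

Next level. Here I get a barrier of 75.7 kcal/mol in electronic energy above the minimum at the reactant end of the path at M06-2X/def2-TZVP//B3LYP-D3(BJ)/def2-SVP in the gas phase. As for the shift, going from B3LYP-D3(BJ)/def2-SVP to M06-2X/def2-TZVP//B3LYP-D3(BJ)/def2-SVP, in electronic energy in the gas phase, raises the barrier, counted from the minimum at the reactant end of the path, by 2.1 kcal/mol. The product end is reached with a 19.1 kcal/mol reaction energy in electronic energy between the minima at the two ends of the path at M06-2X/def2-TZVP//B3LYP-D3(BJ)/def2-SVP in the gas phase.

Third level. The saddle point stands at a barrier of 72.6 kcal/mol in electronic energy above the minimum at the reactant end of the path at ωB97M-V/def2-TZVP//B3LYP-D3(BJ)/def2-SVP in the gas phase. The two ends are separated by an 18.7 kcal/mol reaction energy in electronic energy between the minima at the two ends of the path at ωB97M-V/def2-TZVP//B3LYP-D3(BJ)/def2-SVP in the gas phase. Against the starting level, going from B3LYP-D3(BJ)/def2-SVP to ωB97M-V/def2-TZVP//B3LYP-D3(BJ)/def2-SVP, in electronic energy in the gas phase, moves the barrier, counted from the minimum at the reactant end of the path, by 0.9 kcal/mol, which counts as about the same.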